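`CC(=O)/[CH:1]=[N+:6](/C)[O-:9].C1CC1[C:3]#[CH:4]>>CC(=O)[C@@H:1]1[N:6](C)[O:9][CH:4]=[C:3]1C1CC1`

`C=C/[CH:1]=[N+:6](/C)[O-:9].C1CC1[C:3]#[CH:4]>>C=C[C@@H:1]1[N:6](C)[O:9][CH:4]=[C:3]1C1CC1`

The pair shown is made of two reactions of a single class: each time, from left to right as drawn, a 1,3-dipolar cycloaddition of a nitrone to an alkyne.

The acetyl member and the vinyl member start from the same alkyne, in which C3 bears a cyclopropyl ring and C4 a hydrogen. Each also starts from a nitrone unit: C1 is double-bonded to N6, N6 carries a methyl group and a positive formal charge, and O9, bonded to N6, carries a negative one. The left-hand side of each reaction is two separate molecules; the right-hand side is a single molecule built around a five-membered ring of C1, N6, O9, C4 and C3. In both members, two new bonds close that ring: C1-C3 forms and O9-C4 forms. C1-N6 drops to a single bond, and C3-C4, drawn triple on the left-hand side, is drawn double on the right-hand side. The formal charges on N6 and O9 are gone. No pair of atoms bonded on the left-hand side is separated on the right-hand side. The one group that is changed stands on C1, an atom whose bonds change: an acetyl group in the acetyl member and a vinyl group in the vinyl member. On the left-hand side it is attached to the doubly bonded C1, and on the right-hand side to the same atom as a ring member, through a carbon atom of the group each time.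

One definition serves both members: right-hand side less left-hand side, taken between the separate, relaxed molecules of the two sides; the four numbers rest on the structures optimised in the gas phase; lower means further towards the negative; at 1.0 kcal/mol or less apart, two reaction energies are too close to call; the level B3LYP-D3(BJ)/def2-SVP and electronic energy are common to the four reaction energies.

The acetyl member has a reaction energy of -46.3 kcal/mol in the gas phase, the vinyl member one of -41.5 kcal/mol, so that the acetyl member lies 4.8 kcal/mol lower.

In a conductor-like polarizable continuum model of acetonitrile, -41.2 kcal/mol is computed as the reaction energy of the acetyl member, -35.9 kcal/mol as that of the vinyl member; the acetyl member's reaction energy is the lower of the two, by 5.3 kcal/mol.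

On paper, the vinyl member's reaction forwards and the acetyl member's backwards add up to an exchange, whose energy is the vinyl member's reaction energy less the acetyl member's.

The shifts from the gas phase to the conductor-like model of acetonitrile are +5.1 kcal/mol (the acetyl member) and +5.6 kcal/mol (the vinyl member); that takes the difference from +4.8 kcal/mol to +5.3 kcal/mol: a change of 0.5 kcal/mol.

For 482 counted pairs from 461 reactions of the class, by size, reaction energies shift by 5.3 kcal/mol in the median and differences change by 0.4 kcal/mol; eight in ten differences change by no more than 0.9 kcal/mol; for the 315 pairs that can be ranked in the gas phase, the ranking in the conductor-like model of acetonitrile is the same in 285, reversed in none and too close to call in 30; this pair was itself counted for the class.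

For one more pair from the class, take the difference in the conductor-like model of acetonitrile to be its value in the gas phase: within 0.9 kcal/mol of that value eight times out of ten; the lower member stays the lower in 285 of 315 pairs that can be ranked; a difference changes by 0.4 kcal/mol in the median, a reaction energy on its own shifts by 5.3 kcal/mol: at least twice as much; the accuracy of the continuum model is not what these counts test.

In this pair the difference changes by 0.5 kcal/mol, within the rule's 0.9 kcal/mol; and the acetyl member keeps the lower reaction energy from the gas phase to the conductor-like model of acetonitrile.

How often such an estimate holds was counted on some computed cases of the class; for further cases it may hold less often.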